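`[CH:7]#[N+:8][CH2-:9].COC(=O)c1ccc([C:2]#[CH:4])cc1>>COC(=O)c1ccc([C:2]2=[CH:4][CH:7]=[N:8][CH2:9]2)cc1`

`[CH:7]#[N+:8][CH2-:9].COC(OC)[C:2]#[CH:4]>>COC(OC)[C:2]1=[CH:4][CH:7]=[N:8][CH2:9]1`

As drawn, from left to right, either reaction is a 1,3-dipolar cycloaddition of a nitrile ylide to an alkyne.

Only the group on C2 differs between the two reactions. The 4-(methoxycarbonyl)phenyl member carries a benzene ring there, with a methyl ester at the ring position opposite the alkyne. The dimethoxymethyl member carries one carbon bearing a hydrogen and two methoxy groups.

Both members share the nitrile ylide, a chain of three atoms: C7, N8 and C9. C7 bears one hydrogen and is triple-bonded to N8, which has the positive formal charge. C9 is a methylene end with the negative formal charge. In each alkyne, C2 is triple-bonded to C4, the terminal carbon, which bears one hydrogen.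

Two bonds form in each reaction: C7-C4 and C9-C2. No bond breaks as drawn. In the product, C4-C2 is drawn as a double bond, and the carbon-nitrogen triple bond of the ylide is drawn as a double bond too. The formal charges are gone.

The changed group stands directly on a reacting atom: C2 gains the new bond to C9. The atoms of the group itself are drawn alike on both sides.

Each product holds a five-membered ring with one nitrogen in it. The ring runs C2, C4, C7, N8, C9 and back to C2, and the group stays on C2.

For either member a barrier is the height above the separated molecules; which barrier is the lower is said only for gaps over 1.0 kcal/mol; the geometries come from the gas phase for both media; the barriers are told in electronic energy, all of them at B3LYP-D3(BJ)/def2-SVP.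

The 4-(methoxycarbonyl)phenyl member comes to a barrier of 4.7 kcal/mol in the gas phase, the dimethoxymethyl member to one of 3.5 kcal/mol; between the two lies a gap of 1.2 kcal/mol, the dimethoxymethyl member being the lower.

In a conductor-like polarizable continuum model of toluene, the 4-(methoxycarbonyl)phenyl member has a barrier of 5.5 kcal/mol and the dimethoxymethyl member one of 5.1 kcal/mol, a gap of 0.4 kcal/mol: too close to call.

The change from the gas phase to the conductor-like model of toluene moves the 4-(methoxycarbonyl)phenyl member's barrier by +0.8 kcal/mol and the dimethoxymethyl member's by +1.6 kcal/mol; the dimethoxymethyl member's barrier less the 4-(methoxycarbonyl)phenyl member's makes a gap of -1.2 kcal/mol before the change and of -0.4 kcal/mol after, a move of 0.8 kcal/mol.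

Among 136 counted pairs that 153 reactions of the class form, a gap moves by 0.3 kcal/mol in the median where a barrier moves by 1.0 kcal/mol (sizes alone), and by 0.5 kcal/mol or less in eight pairs of ten; of the 99 pairs whose gap is called in the gas phase, the order is kept in the conductor-like model of toluene by 94, turned round by none and too close to call for 5; this pair is among those counted.

Should a further pair of this class come up, take the gap in the gas phase as the estimate of the gap in the conductor-like model of toluene, usually to within 0.5 kcal/mol; a single barrier is another matter: its median move, 1.0 kcal/mol, is at least twice the gap's, 0.3 kcal/mol; the 0.5 kcal/mol comes from the spread of the gaps' moves and holds nothing of the error of the continuum model.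

The gap of this pair moves by 0.8 kcal/mol, which lies beyond the 0.5 kcal/mol of eight in ten; and the order that is called in the gas phase cannot be called in the conductor-like model of toluene.

How often such an estimate holds was counted on some computed cases of the class; for further cases it may hold less often.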